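Question: for the addition of `[CH2:6]=[CH:5]N` to `C[C:7](=[O:3])O` that gives `C[C@@]1(O)C[C@@H](N)O1`, where along the path does the transition state lie, in what sequence do the bonds change, and how high is the barrier?

Start with what the drawn structures show. In the acid, C7 carries a methyl group, a hydroxyl group and the doubly bonded oxygen O3. In the other partner, C5 bears the amino group and one hydrogen, and C6 is the methylene end of the double bond. The labelled reaction is `C[C:7](O)=[O:3].N[CH:5]=[CH2:6]>>C[C@:7]1(O)[O:3][C@H:5](N)[CH2:6]1`. The product is a ring of four atoms: C7, O3, C5 and C6. To make it, C7-C6 forms and O3-C5 forms. C5-C6 drops to a single bond, and so does C7-O3. The reacting atoms form a ring of four atoms at the transition state.

What would one expect from these structures alone? The forecaster reasoned that a closure of such a ring with both bonds made evenly would be disfavoured. It reasoned that the amino group on C5 should make C6 the nucleophilic carbon. The forecaster thought that the hydroxyl group on C7 would donate into the carbonyl group and blunt C7 as an electrophile. The path was therefore expected to open with C6 attacking C7. Negative charge should then collect on O3, and positive charge should develop on C5 next to the nitrogen. Only afterwards would O3 swing round to C5 and close the ring. The forecaster pictured a path in two stages through one saddle point. It reasoned that one bond would be advanced and the other would not, so the position of the saddle point should be central. For the height, the forecaster argued from a deactivated carbonyl group, from the small ring being built and from charge separation that would have no solvent to help it.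

Now the path itself, from the reactant end. Two conventions come first: unless something else is named, an energy here is an electronic energy at B3LYP-D3(BJ)/def2-SVP in the gas phase, and a barrier is counted from the complex of the two partners, and by bond order is meant the Wiberg bond order in the IAO basis. At the start of the stretch, look at the two distances across the future ring: 3% into the stretch of the path in which the bonds change, the electronic energy at B3LYP-D3(BJ)/def2-SVP in the gas phase stands at 20.1 kcal/mol above the complex of the two partners; C7-C6 is 2.32 Å long (bond order 0.10), O3-C5 is 2.69 Å long (0.02). Next, look at the same two contacts at the product end, where the ring is drawn closed: 99% into that stretch the energy stands at 20.6 kcal/mol; C7-C6 is 1.52 Å long (bond order 0.96), O3-C5 is 1.60 Å long (0.78).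

Where does the top lie between these two points? The transition state comes at 48% of the stretch of the path in which the bonds change. On its position: the blind forecast that the transition state would be central holds: judged by how far the bond changes have come, the transition state is central. Which of the two new bonds has come further there? At the transition state, O3-C5 is less advanced than C7-C6. As for the sequence over the whole path, the blind forecast that C7-C6 would change before O3-C5 along the path holds: along the path C7-C6 changes before O3-C5. The forecast that the path would run in two stages does not hold: the path has a single stage.

How high is the top? The path's own level yields a barrier of 48.8 kcal/mol in electronic energy above the complex of the two partners at B3LYP-D3(BJ)/def2-SVP in the gas phase. An energy at the second level on the same geometries gives a barrier of 44.1 kcal/mol in electronic energy above the complex of the two partners at ωB97M-V/def2-TZVP//B3LYP-D3(BJ)/def2-SVP in the gas phase. Concerning the height, the blind forecast of 35.0 kcal/mol for the barrier in electronic energy above the complex of the two partners at B3LYP-D3(BJ)/def2-SVP in the gas phase came out 13.8 kcal/mol too low.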